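`C[C:2]#[N+:6][O-:9].CN(C)[C:4]#[N:8]`

Five atoms make up the ring in which the bonds change at the saddle point: C2, N6 and O9 from one molecule, C4 and N8 from the other. You can find each of them by its label in the reaction as drawn, `C[C:2]#[N+:6][O-:9].CN(C)[C:4]#[N:8]>>CN(C)[c:4]1[o:9][n:6][c:2](C)[n:8]1`. The step drawn here, read from left to right, is a 1,3-dipolar cycloaddition of a nitrile oxide to a nitrile.

What are the two molecules? On the left stands `C[C:2]#[N+:6][O-:9]`, acetonitrile oxide. Its three reacting atoms form a chain from C2 through N6 to O9: C2 is joined to N6 by a triple bond, N6 bears a formal positive charge, and O9, at the end of the chain, bears a formal negative charge. Beside it stands `CN(C)[C:4]#[N:8]`, dimethylcyanamide, whose two reacting atoms are C4 and N8, joined by a triple bond.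

What else sits at these atoms? C2 carries a methyl group. C4 carries a dimethylamino group, attached through its nitrogen, and that nitrogen bears two methyl groups. N8 and O9 are chain ends and bear nothing further, and N6 has only C2 and O9 as neighbours.

Which bonds change? Two bonds form, both between the molecules. Which end of the one bonds to which end of the other? C2-N8 is a new bond, between the carbon end of the nitrile oxide and the nitrogen of the cyano group. O9-C4 is a new bond, between the oxygen end and the carbon of the cyano group.

What becomes of the triple bonds? Write the product with alternating bonds, and C2-N6 drops to a double bond, as does N8-C4. The product, `Cc1noc(N(C)C)n1`, is a five-membered ring with both formal charges gone.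

Counted from the separated molecules; in this class two molecules meet at the saddle point; all at B3LYP-D3(BJ)/def2-SVP, geometries and harmonic frequencies too, as ideal gases at 298.15 K and 1 atm each. From electronic to Gibbs free energy a barrier adds three changes: zero-point energy, thermal enthalpy, and entropy times minus the temperature. This reaction's barrier: 9.8 kcal/mol in electronic energy, 22.2 kcal/mol in free energy; the correction is +12.4 kcal/mol. The entropy term alone comes to +12.2 kcal/mol: at the saddle point two molecules move as one unit, and free motion has turned into vibration. Four in five of 56 counted reactions of the class show a correction from +11.7 kcal/mol to +13.6 kcal/mol, median +12.7 kcal/mol; here it lies inside that range. A margin of 1.0 kcal/mol around the electronic barrier plus 12.7 kcal/mol took in at least four in five of these reactions: keep it for a further reaction. Here: 9.8 kcal/mol plus 12.7 kcal/mol makes 22.5 kcal/mol, against 22.2 kcal/mol computed: 0.3 kcal/mol apart, inside the margin.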